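`O=[C:7]=[CH:1]Cl.CC(C)[C:2](C)=[C:9]=O>>CC(C)[C@@:2]1(C)[C:7](=O)[C@@H:1](Cl)[C:9]1=O`

`CO[CH:1]=[C:7]=O.CC(C)[C:2](C)=[C:9]=O>>CO[C@H:1]1[C:7](=O)[C@@:2](C)(C(C)C)[C:9]1=O`

Taken from left to right as drawn, the one reaction is a [2+2] cycloaddition of two ketenes to a cyclobutane-1,3-dione and so is the other.

One group is swapped between these two drawings: the chloro member carries a chlorine atom on C1 where the methoxy member carries a methoxy group, joined through its oxygen. On the left-hand side of each reaction stand two separate ketenes. In one, C1 is double-bonded to C7, C7 is double-bonded to its oxygen, and C1 bears the swapped group and one hydrogen. In the other, C2 is double-bonded to C9, C9 is double-bonded to its oxygen, and C2 bears a methyl and an isopropyl group. On the right-hand side of each stands one molecule, built on a four-membered ring of C1, C7, C2 and C9, with the two ketone carbons C7 and C9 opposite each other. The right-hand side has two bonds that the left-hand side lacks: C1-C9 and C7-C2 form. No bond is lost outright: C1-C7 drops to a single bond, and so does C2-C9. The swapped group sits directly on C1, an atom whose bonds change, on both sides: on the left at one end of the C1-C7 double bond, on the right on a ring carbon between C7 and C9.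

Lower means more negative or less positive, and a lower member is named only where the two differ by more than 1.0 kcal/mol; the same structures, those optimised in the gas phase, are used in both media; for both members the reaction energy is taken between the separate, relaxed molecules of the two sides, right-hand side less left-hand side; only the medium changes; the reaction energies stay electronic and at B3LYP-D3(BJ)/def2-SVP. In the gas phase the reaction energy of the chloro member is -35.1 kcal/mol and that of the methoxy member -37.0 kcal/mol: the methoxy member is lower in reaction energy by 1.9 kcal/mol. The chloro member has a reaction energy of -36.3 kcal/mol in a conductor-like polarizable continuum model of toluene, the methoxy member one of -38.3 kcal/mol: the methoxy member is lower in reaction energy by 2.0 kcal/mol. Run the methoxy member's reaction forwards and the chloro member's backwards, on paper: the energy of that exchange is the methoxy member's reaction energy less the chloro member's. The shifts from the gas phase to the conductor-like model of toluene are -1.2 kcal/mol (the chloro member) and -1.3 kcal/mol (the methoxy member); with its sign, the difference is -1.9 kcal/mol before and -2.0 kcal/mol after the change, 0.1 kcal/mol apart. In this class, where 31 pairs of 32 reactions are counted, signs aside, the median is 1.3 kcal/mol for a reaction energy's shift and 0.1 kcal/mol for a difference's change, and 0.2 kcal/mol bounds the change in eight pairs out of ten; ranking is possible in the gas phase for 25 pairs: in the conductor-like model of toluene the ranking comes out the same in 24, opposite in none, too close to call in 1; this pair is part of that count. If the pair is a new one of this class, the difference in the gas phase is kept as the estimate in the conductor-like model of toluene, with 0.2 kcal/mol either way covering eight cases out of ten; the lower member stays the lower in 24 of 25 pairs that can be ranked; the 0.1 kcal/mol of a difference compares with 1.3 kcal/mol for a reaction energy on its own: at least double; what is measured is the change of medium, not the error of the continuum model. For this pair the rule is off by 0.1 kcal/mol, a miss within the 0.2 kcal/mol that covers eight pairs in ten; the ranking is the same both times: the methoxy member lies lower in the gas phase and in the conductor-like model of toluene.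

How often such an estimate holds was counted on some computed cases of the class; for further cases it may hold less often.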